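For the step `C[C:1](=[O:4])[C:2](c1cccnc1)=[C:10]=[O:5].C[C:9]#[CH:7]>>C[c:1]1[o:4][cH:7][c:9](C)[c:10](=[O:5])[c:2]1-c1cccnc1`, which bonds change between which atoms, how high is the barrier, and what is to be allowed for on a next step of the same class?

C1 is a carbonyl carbon: it carries a methyl group and the oxygen O4, and it is bonded to C2. C2 carries a pyridine ring, attached through a ring carbon that is separated from the ring nitrogen by one further ring carbon, and it is double-bonded to C10. C10 is the central carbon of the ketene unit and carries O5. In the alkyne `[CH:7]#[C:9]C`, C9 carries a methyl group, C7 carries a hydrogen, and a triple bond joins the two.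

As drawn, from left to right, this step is a [4+2] cycloaddition of an alpha-oxoketene with an alkyne to a 4H-pyran-4-one.

The atoms O4, C1, C2 and C10 make up a chain in `C[C:1](=[O:4])[C:2](=[C:10]=[O:5])c1cccnc1`, and the two ends of that chain are the atoms that bond to the alkyne. Two bonds form: O4-C7 joins the chain's oxygen end to the alkyne carbon that bears the hydrogen, and C10-C9 joins its carbon end to the alkyne carbon that bears the methyl group. Along the chain, O4-C1 drops to a single bond, C1-C2 rises to a double bond, and C2-C10 drops to a single bond. The triple bond C7-C9 becomes a double bond. New in `C[c:1]1[o:4][cH:7][c:9](C)[c:10](=[O:5])[c:2]1-c1cccnc1` is a six-membered ring with O4 as its one ring oxygen, lying between C1 and C7, while C10 lies between C2 and C9 and bears O5 as a carbonyl oxygen.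

Both barriers are electronic energies in the gas phase, counted from the separated molecules, on geometries from B3LYP-D3(BJ)/def2-SVP. This step's barrier is 25.6 kcal/mol at B3LYP/def2-SVP and 18.7 kcal/mol at B3LYP-D3(BJ)/def2-SVP: it moves by -6.9 kcal/mol. Its class, 47 steps computed alike, has a median of -5.9 kcal/mol for that change, with eight of ten from -7.9 kcal/mol to -5.5 kcal/mol: this step lies inside that span. The barrier at B3LYP/def2-SVP with the class's median added came within 2.0 kcal/mol of the barrier at B3LYP-D3(BJ)/def2-SVP in eight of ten or more of these steps: allow for as much on a next step of the class. Tried on this step: 19.7 kcal/mol expected, 18.7 kcal/mol found at B3LYP-D3(BJ)/def2-SVP: off by 1.0 kcal/mol, inside the allowance.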